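Which number is the barrier of this step, when one saddle point can be quoted in so many ways?

Start with the groups on the reacting atoms in the step `CCC(=O)[N-:8][N+:5](C)=[CH2:3].N#CC[C:2]#[CH:9]>>CCC(=O)[N:8]1[N:5](C)[CH2:3][CH:9]=[C:2]1CC#N`. N8 carries the propanoyl group and the negative charge. N5 carries a methyl group and the positive charge, and C3 is a methylene end double-bonded to N5. On the other molecule, C2 carries the cyanomethyl group and C9 is the terminal alkyne carbon with its one hydrogen. Two bonds form, C3-C9 and N8-C2. C3-N5 drops to a single bond, and C2-C9 drops from a triple to a double bond. The product holds a five-membered ring.

The step drawn here, read from left to right, is a 1,3-dipolar cycloaddition of an azomethine imine to an alkyne.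

The forecaster reasoned that the negative charge on N8 was delocalized into the propanoyl carbonyl. It thought the dipole would be moderately reactive. The forecaster expected the cyano group to pull only inductively from one methylene away. It thought the gap between the partners would stay moderate. For the reaction energy, the forecaster reasoned that two new bonds would be won for one alkyne pi bond and the pi system of the dipole. It expected the lost stabilisation of the dipole to trim the energy released.

Now for the numbers. From here on, energies are given in electronic energy at ωB97M-V/def2-TZVP//B3LYP-D3(BJ)/def2-SVP in the gas phase and a barrier is counted from the separated molecules, unless something else is named. For this step the calculation has a 10.9 kcal/mol barrier at ωB97M-V/def2-TZVP//B3LYP-D3(BJ)/def2-SVP in the gas phase, in electronic energy, above the separated molecules. On that height, the blind forecast of 15.0 kcal/mol for the barrier in electronic energy above the separated molecules at ωB97M-V/def2-TZVP//B3LYP-D3(BJ)/def2-SVP in the gas phase came out 4.1 kcal/mol too high.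

That figure is only the first kind of energy. Zero-point energy comes next, with a 12.0 kcal/mol barrier at ωB97M-V/def2-TZVP//B3LYP-D3(BJ)/def2-SVP in the gas phase, in electronic energy with zero-point energy, above the separated molecules. The enthalpy of activation is the difference in enthalpy between the saddle point and the starting point of the count. Here we have an 11.5 kcal/mol barrier at ωB97M-V/def2-TZVP//B3LYP-D3(BJ)/def2-SVP in the gas phase, in enthalpy, above the separated molecules. Free energy brings a 25.2 kcal/mol barrier at ωB97M-V/def2-TZVP//B3LYP-D3(BJ)/def2-SVP in the gas phase, in free energy (harmonic, 1 atm), above the separated molecules. Going from electronic energy to free energy (harmonic, 1 atm) at B3LYP-D3(BJ)/def2-SVP in the gas phase raises the barrier, counted from the separated molecules, by 14.3 kcal/mol. Treating the low modes differently gives a 25.8 kcal/mol barrier at ωB97M-V/def2-TZVP//B3LYP-D3(BJ)/def2-SVP in the gas phase, in free energy (low modes after Grimme, 1 atm), above the separated molecules. Changing the standard state as well brings us to a 23.9 kcal/mol barrier at ωB97M-V/def2-TZVP//B3LYP-D3(BJ)/def2-SVP in the gas phase, in free energy (low modes after Grimme, 1 M), above the separated molecules.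

Every figure up to here counts from the separated molecules. The reactant end of the path offers a second starting point, the complex of the two partners. From that zero, the calculation has an 11.3 kcal/mol barrier at ωB97M-V/def2-TZVP//B3LYP-D3(BJ)/def2-SVP in the gas phase, in electronic energy, above the complex of the two partners. The same complex as zero yields a 12.4 kcal/mol barrier at ωB97M-V/def2-TZVP//B3LYP-D3(BJ)/def2-SVP in the gas phase, in free energy (low modes after Grimme, 1 M), above the complex of the two partners.

Now to where the step leads. The path ends with a reaction energy of -66.2 kcal/mol at ωB97M-V/def2-TZVP//B3LYP-D3(BJ)/def2-SVP in the gas phase, in electronic energy, between the minima at the two ends of the path. The geometry method shows a reaction energy of -64.3 kcal/mol at B3LYP-D3(BJ)/def2-SVP in the gas phase, in electronic energy, between the minima at the two ends of the path. The step also has a reaction energy of -68.0 kcal/mol at ωB97M-V/def2-TZVP//B3LYP-D3(BJ)/def2-SVP in the gas phase, in electronic energy, between the separate, relaxed molecules of the two sides. The blind forecast of -47.0 kcal/mol for the reaction energy in electronic energy between the separate, relaxed molecules of the two sides at ωB97M-V/def2-TZVP//B3LYP-D3(BJ)/def2-SVP in the gas phase came out 21.0 kcal/mol too high.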